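Student: When a paper quotes a barrier for a hydrogen moving from carbon to nitrogen in a small ring, how far does that number depend on the level at which it was obtained?

Tutor: Let us start with the molecule itself, `C[C@@H]1[N:2](C)[CH2:8]1`. It is a ring of three atoms, one nitrogen and two carbons. The nitrogen, N2, carries a methyl group. One ring carbon carries a methyl group and one hydrogen and is a stereocentre. The other ring carbon, C8, is a methylene group, bonded directly to N2, and H8 is one of its two hydrogens.

Now look at what is drawn on the product side, `C[C@@H]1[NH+:2](C)[CH-:8]1`. H8 has left C8 and sits on N2. The bond C8-H8 breaks and the bond N2-H8 forms, and that is the whole list of changes. The three ring atoms stay joined as they were, and both methyl groups stay where they were. In the drawing N2 now bears a formal positive charge, while C8 keeps one hydrogen and bears a formal negative charge. The two charges stand on neighbouring ring atoms, and the hydrogen moves between two atoms that are already bonded to each other.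

From here the questions are plain. How high is the saddle point of such a shift? How does the product lie against the reactant? And how does the answer read when the same structures are evaluated at other levels?

Before any energy, the convention: the level is B3LYP-D3(BJ)/def2-SVP in the gas phase and the energies are given in electronic energy, unless something else is named; a barrier is counted from the minimum at the reactant end of the path. The saddle point and the minima on both sides were optimised there, and every other level is a single point on those structures.

At the geometry's own level the hydrogen shift has a barrier of 67.5 kcal/mol in electronic energy above the minimum at the reactant end of the path at B3LYP-D3(BJ)/def2-SVP in the gas phase. For the product side the calculation finds a reaction energy of 51.9 kcal/mol in electronic energy between the minima at the two ends of the path at B3LYP-D3(BJ)/def2-SVP in the gas phase.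

Take away the dispersion term and keep everything else, and the step shows a barrier of 67.9 kcal/mol in electronic energy above the minimum at the reactant end of the path at B3LYP/def2-SVP//B3LYP-D3(BJ)/def2-SVP in the gas phase. On what that term does, at B3LYP-D3(BJ)/def2-SVP, in electronic energy, the D3(BJ) dispersion term moves the barrier, counted from the minimum at the reactant end of the path, by 0.4 kcal/mol, which counts as about the same.

Next in the row of names comes another level, with a different basis set as well. There the same shift has a barrier of 68.3 kcal/mol in electronic energy above the minimum at the reactant end of the path at M06-2X/def2-TZVP//B3LYP-D3(BJ)/def2-SVP in the gas phase, and beside it stands a reaction energy of 50.5 kcal/mol in electronic energy between the minima at the two ends of the path at M06-2X/def2-TZVP//B3LYP-D3(BJ)/def2-SVP in the gas phase. Against the starting level, in electronic energy in the gas phase, the change from B3LYP-D3(BJ)/def2-SVP to M06-2X/def2-TZVP//B3LYP-D3(BJ)/def2-SVP moves the barrier, counted from the minimum at the reactant end of the path, by 0.8 kcal/mol, which counts as about the same.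

The remaining level yields a barrier of 66.3 kcal/mol in electronic energy above the minimum at the reactant end of the path at ωB97M-V/def2-TZVP//B3LYP-D3(BJ)/def2-SVP in the gas phase. Its companion number is a reaction energy of 49.6 kcal/mol in electronic energy between the minima at the two ends of the path at ωB97M-V/def2-TZVP//B3LYP-D3(BJ)/def2-SVP in the gas phase. As for the shift, in electronic energy in the gas phase, the change from B3LYP-D3(BJ)/def2-SVP to ωB97M-V/def2-TZVP//B3LYP-D3(BJ)/def2-SVP lowers the barrier, counted from the minimum at the reactant end of the path, by 1.2 kcal/mol.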